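The step is drawn as `c12c(cc(c[c:3]1)Cl)S(=O)(N([C@@H](C(=O)N2C[CH:6]=[CH2:1])C)CC=C(C)C)=O>>N1(CC=C(C)C)S(c2c3N(C[CH:6][CH2:1][c:3]3cc(c2)Cl)C([C@H]1C)=O)(=O)=O`. C3 is a carbon of the benzene ring and bears the radical. One neighbour of C3 carries a hydrogen and stands next to the carbon with the chlorine. The other neighbour carries a ring nitrogen, which also holds a carbonyl group and an allyl group. In that allyl group a methylene links the nitrogen to C6, and C6 is double-bonded to the terminal methylene C1.

Which bonds change between the two drawn sides? C1-C3 forms. C1-C6 drops to a single bond, and C6 bears the radical in the product. Read left to right, the step is a six-membered ring closure by an aryl radical onto an allyl group.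

What does the allyl double bond look like before any change? The computation gives C1-C6 at 1.32 Å at the reactant end.

How long are the two bonds at the transition state? Between the radical carbon and the terminal methylene, the optimised structure has a C1-C3 separation of 2.30 Å at the saddle point, beside C1-C6 measuring 1.35 Å at the transition state.

And in the closed ring? There the new bond and its neighbour appear as C1-C3 at 1.51 Å in the path's last minimum and C1-C6 at 1.48 Å at the product end.

How high is the barrier, and where does the step end? For these questions, the measure is gas-phase electronic energy, from the starting minimum. Both geometries and energies stem from OrbMol v2, which is a neural network potential. Ring closure meets a barrier of 5.8 kcal/mol. For the whole step the calculation reports a reaction energy of -38.4 kcal/mol, between the two end minima. The path was followed from a single starting conformer. The potential aims to copy ωB97M-V/def2-TZVPD.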